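In the reaction `C[C:1](=N)[CH3:6].C[NH:3]C>>[H]/N=[C:1](/C)[N:3](C)C.[CH4:6]`, the imine carbon C1 carries two methyl groups, one of them labelled C6, and a double bond to a nitrogen that bears one hydrogen, while the nitrogen N3 of dimethylamine carries two methyl groups and the hydrogen H3. The bonds that change in this step: a carbon-hydrogen bond forms, a carbon-nitrogen bond forms, a carbon-carbon bond breaks and a hydrogen-nitrogen bond breaks; the members of its class, steps that start from two molecules, drawn from a public data set and recomputed here, share this pattern. The class takes in which changing bonds share an atom and leaves out all else in a structure; in size the members go up to 10 non-hydrogen atoms. Both molecules are neutral and open-chained as drawn. At C1, the bond C6-C1 breaks and the bond N3-C1 forms, and the dimethylamino nitrogen takes the place of the methyl group C6. At N3, the bond N3-H3 breaks; at C6, the bond H3-C6 forms, and H3 passes from nitrogen to carbon in the same step. Each of the four reacting atoms stands in two of the changing bonds, and at the saddle point C1, C6, H3 and N3 form a ring of four atoms. The products are methane, with C6 now carrying the former H3 as its fourth hydrogen, and an amidine, whose C1 bears the imine nitrogen, a methyl group and N3 with its two methyl groups. Barriers from the separated molecules, in electronic energy, in the gas phase, on geometries optimised at B3LYP-D3(BJ)/def2-SVP. Between M06-2X/def2-TZVP and ωB97M-V/def2-TZVP this step's barrier moves by +0.8 kcal/mol: from 73.1 kcal/mol to 73.9 kcal/mol. The class's own record, 90 steps computed alike: a median move of +0.6 kcal/mol, eight of ten from +0.1 kcal/mol to +1.1 kcal/mol: this step lies inside that span. Take the barrier at M06-2X/def2-TZVP of a next step computed alike and add the median of its class; the barrier at ωB97M-V/def2-TZVP should lie within 0.5 kcal/mol of that: the sum lay that near in eight of ten or more of the steps counted. Left as it stands, this step's 73.1 kcal/mol at M06-2X/def2-TZVP lies 0.8 kcal/mol from its barrier at ωB97M-V/def2-TZVP; once the median is added the distance is 0.2 kcal/mol (the sum: 73.7 kcal/mol): within the allowance. This step is one of the 90 steps counted.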